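A hydrogen hopping from one carbon to its neighbour: that is what the forecaster thought on seeing `O[C:3]#[C:6][CH2:2]O` next to `[H]/[O+]=[C-:3]/[CH:6]=[CH:2]\O`. The drawn structures say what must happen. H2 sits on C2, the carbon that carries a hydroxy group, and C2 is joined to the alkyne carbon C6. In the step the C2-H2 bond breaks and the C6-H2 bond forms. In the product C3 is drawn with a negative charge next to a positively charged oxygen.

The forecaster reasoned that C3 would end up as a carbene centre propped up by the lone pair of its own hydroxy group. It reasoned that trading an alkyne for such a species should cost a good deal of energy, and that the new enol would not pay this back. The forecaster pictured the three reacting atoms in a tight ring with the hydrogen weakly tied to both carbons. It thought that the old bond to hydrogen would have to be largely given up before the new one could help, so the intrinsic cost should be large. The forecaster argued that a product so high in energy should pull the transition state toward itself, so a late transition state was expected. The new bond to C6 was expected to be the shorter of the two bonds to hydrogen there, with the bond to C2 clearly stretched. The forecaster thought that both hydroxy groups would ease the climb somewhat, but it still expected a very demanding step.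

Now to the computed structures, geometry before energy. The reacting atoms C2, H2 and C6 do form a ring of three atoms at the saddle point. The reference for the new bond is C6-H2 measuring 1.10 Å at the product end of the path, and the optimised saddle point has C6-H2 measuring 1.30 Å at the transition state. For this distance, the forecast of 1.28 Å for C6-H2 came out 0.02 Å too short, which counts as a hit. The bond being given up starts as C2-H2 measuring 1.11 Å at the reactant end of the path, and the same saddle point shows C2-H2 measuring 1.44 Å at the transition state. The forecast of 1.40 Å for C2-H2 came out 0.04 Å too short, which counts as a hit.

How far have the bonds come at that point? A word on definitions is needed here: the charges are IAO charges and the bond orders are of Wiberg's kind, in the IAO basis, at B3LYP-D3(BJ)/def2-SVP. The migrating hydrogen is held by a bond order of 0.44 for C6-H2 at the transition state and a bond order of 0.41 for C2-H2. The carbon skeleton carries a bond order of 1.92 for C3-C6 and a bond order of 1.26 for C2-C6. In terms of progress, C6-H2 has made 47% of its change in bond order, and C2-H2 has made 56% of its change in bond order. On average the two forming and breaking bonds stand at 52% of their change in bond order. The calculation also finds a synchronicity of 0.91 at the transition state, and along the path the bonds change in one stage. As to where the saddle point lies on the way from reactant to product, the blind forecast that the transition state would be late does not hold: this is a central transition state.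

The charges tell where the electrons sit during the hop. The hydrogen goes from H2 with a charge of 0.13 e at the reactant end of the path to H2 with a charge of 0.19 e at the transition state. The carbon it leaves goes from C2 with a charge of -0.04 e at the reactant end of the path to C2 with a charge of 0.10 e at the transition state. The carbon that receives it goes from C6 with a charge of -0.17 e at the reactant end of the path to C6 with a charge of -0.26 e at the transition state.

That leaves the energies, and their convention comes in front: energies are given in electronic energy at ωB97M-V/def2-TZVP//B3LYP-D3(BJ)/def2-SVP in the gas phase, unless something else is named, and a barrier is counted from the minimum at the reactant end of the path. Between the two ends the computed balance is a -1.2 kcal/mol reaction energy in electronic energy between the minima at the two ends of the path at ωB97M-V/def2-TZVP//B3LYP-D3(BJ)/def2-SVP in the gas phase. At this level, the forecaster's guess that the product would lie well above the reactant does not hold. Getting over the three-atom ring costs a barrier of 55.8 kcal/mol in electronic energy above the minimum at the reactant end of the path at ωB97M-V/def2-TZVP//B3LYP-D3(BJ)/def2-SVP in the gas phase. On the height of that climb, the blind forecast of 66.0 kcal/mol for the barrier in electronic energy above the minimum at the reactant end of the path at ωB97M-V/def2-TZVP//B3LYP-D3(BJ)/def2-SVP in the gas phase came out 10.2 kcal/mol too high.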